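`C[C:6]#[N+:1][S-:8].C[C:4](C)=[CH:7]c1ncco1>>C[C:6]1=[N:1][S:8][C:4](C)(C)[C@@H:7]1c1ncco1`

`C[C:6]#[N+:1][S-:8].C[C:4](C)=[CH:7]CC#N>>C[C:6]1=[N:1][S:8][C:4](C)(C)[C@@H:7]1CC#N`

Taken from left to right as drawn, the one reaction is a 1,3-dipolar cycloaddition of a nitrile sulfide to an alkene and so is the other.

A single group separates the two reactions, and it stands on C7: the oxazol-2-yl member has an oxazol-2-yl ring there, the cyanomethyl member a cyanomethyl group. On the left-hand side of each reaction stand two molecules. One is the same in both members: a nitrile sulfide with a methyl group on C6, a triple bond C6-N1, and S8 on N1, with a formal positive charge on N1 and a formal negative charge on S8. The other is an alkene with a double bond C7-C4, two methyl groups on C4, and on C7 a hydrogen and the group that varies. On the right-hand side of each reaction stands one neutral molecule with a five-membered ring. The ring runs C6, N1, S8, C4, C7. Two bonds form, the same in both members: C6-C7 and S8-C4. No bond breaks. C6-N1 is a double bond on the right-hand side, and C7-C4 drops to a single bond. The group that varies stands on C7, an atom whose bonds change, on both sides. In the oxazol-2-yl member, a ring carbon lying between oxygen and nitrogen is bonded straight to C7. In the cyanomethyl member, a methylene carbon is bonded to C7, and the cyano group stands on that methylene carbon, one atom off.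

One definition serves both members: right-hand side less left-hand side, taken between the separate, relaxed molecules of the two sides; gas phase and electronic energy are common to the four reaction energies; the four numbers rest on the structures optimised at B3LYP-D3(BJ)/def2-SVP; reaction energies are ranked with their signs, the more negative being the lower, and not ranked at 1.0 kcal/mol or less apart.

The oxazol-2-yl member has a reaction energy of -39.5 kcal/mol at M06-2X/def2-TZVP, the cyanomethyl member one of -43.1 kcal/mol; the difference comes to 3.6 kcal/mol, and the lower value belongs to the cyanomethyl member.

At ωB97M-V/def2-TZVP the oxazol-2-yl member shows a reaction energy of -46.3 kcal/mol, the cyanomethyl member one of -48.9 kcal/mol: the cyanomethyl member is lower in reaction energy by 2.6 kcal/mol.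

The difference, the cyanomethyl member's reaction energy less the oxazol-2-yl member's, is itself a reaction energy: that of a formal exchange, the cyanomethyl member's reaction run forwards and the oxazol-2-yl member's run backwards.

The shifts from M06-2X/def2-TZVP to ωB97M-V/def2-TZVP are -6.8 kcal/mol (the oxazol-2-yl member) and -5.8 kcal/mol (the cyanomethyl member); that takes the difference from -3.6 kcal/mol to -2.6 kcal/mol: a change of 1.0 kcal/mol.

In this class, where 1,131 pairs of 621 reactions are counted, 0.4 kcal/mol is the median size of a difference's change, 6.0 kcal/mol that of a reaction energy's shift; in eight pairs out of ten the change is 0.8 kcal/mol or less; 890 pairs can be ranked at M06-2X/def2-TZVP, and at ωB97M-V/def2-TZVP the ranking is unchanged in 823, reversed in none and lost, as too close, in 67; that count includes this pair.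

Given a further pair from this class, the difference at ωB97M-V/def2-TZVP can be put equal to the one at M06-2X/def2-TZVP, a rule that is off by 0.8 kcal/mol or less eight times out of ten; the ranking is kept in 823 of 890 ranked pairs; for a single reaction energy the median shift is 6.0 kcal/mol, two times the difference's 0.4 kcal/mol or more; the 0.8 kcal/mol reflects how the differences scatter, not how accurate either level is.

The rule, applied to this pair, misses by 1.0 kcal/mol, outside the 0.8 kcal/mol allowed; the cyanomethyl member stays the lower member, at M06-2X/def2-TZVP and at ωB97M-V/def2-TZVP.

How often such an estimate holds was counted on some computed cases of the class; for further cases it may hold less often.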